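Let us begin with what the two paths share. On the board stands `[CH:2]#[N+:7][S-:6]`, a chain of three heavy atoms, C2, N7 and S6, with a formal plus on N7 and a formal minus on S6. Beside it stands `c1cncc([C:1]2=[CH:3]CCC2)c1`, a cyclopentene with a pyridine ring on one alkene carbon. That alkene carbon is C1; the other one, C3, carries a hydrogen. Whichever way the partners meet, the two ends of the chain must find the two ends of the ring double bond. Two new bonds form, one from C2 and one from S6. C1-C3 drops to a single bond, and C2-N7, drawn triple at the start, is drawn double in the product. Each product holds a new five-membered ring, fused to the carbocycle.

The fork lies in which end goes where. On path 2, C2-C1 forms and S6-C3 forms, which gives `[CH:2]1=[N:7][S:6][C@@H:3]2CCC[C@:1]12c1cccnc1`. On path 1, C2-C3 forms and S6-C1 forms, which gives `C1=NS[C@]2(c3cccnc3)CCC[C@H]12`, with sulfur now on the carbon that bears the pyridine ring. We have three questions for the board. How far has each new bond come at each transition state? How high is each barrier? And where do the two transition states differ?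

To speak of how far a bond has come, we note that the bond orders are of Wiberg's kind, in the IAO basis, at B3LYP-D3(BJ)/def2-SVP. We take path 2 now. C2-C1 stands at 28% of its change in bond order at the transition state of path 2, and S6-C3 stands at 27% of its change in bond order. Does either bond run out in front here? At the transition state of path 2, C2-C1 and S6-C3 are about equally far along. For the pair, on average the two forming bonds stand at 28% of their change in bond order at the transition state of path 2.

Now we turn to path 1, where the same question comes back with the partners swapped end for end. C2-C3 stands at 31% of its change in bond order at the transition state of path 1, and S6-C1 stands at 18% of its change in bond order. For this pair, on average the two forming bonds stand at 24% of their change in bond order.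

Next come the heights, and both paths leave from the same two structures. What follows is electronic energy at ωB97M-V/def2-TZVP on geometries from B3LYP-D3(BJ)/def2-SVP in the gas phase wherever nothing else is named, with each barrier counted from the separated molecules. We keep the level in view at this step: only a minority of the levels tried name the same winner, and the verdict we now write down is the one at ωB97M-V/def2-TZVP. How high does each path stand? From path 1 to path 2 the barrier in electronic energy above the separated molecules at ωB97M-V/def2-TZVP//B3LYP-D3(BJ)/def2-SVP in the gas phase goes down by 1.1 kcal/mol, from 8.5 kcal/mol to 7.4 kcal/mol. For the verdict, the calculation has it that path 2 is favoured over path 1, of the paths computed.

Where do the two transition states differ? We start with the overall progress of the new bonds. The mean share of their change in bond order that the two forming bonds have made at the transition state of path 1, 24%, and that at the transition state of path 2, 28%, are about the same. And their place along the path? The transition state is early in both paths. How evenly do the two new bonds of each path move? The synchronicity at the transition state of path 1, 0.74, is smaller than that at the transition state of path 2, 0.97.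

The two products are isomers of each other, and we can set their energies side by side. The reaction energy in electronic energy between the separate, relaxed molecules of the two sides at ωB97M-V/def2-TZVP//B3LYP-D3(BJ)/def2-SVP in the gas phase on path 1, -51.1 kcal/mol, and that on path 2, -51.8 kcal/mol, are about the same. Our final look goes to the level on which the structures were optimised. The barrier in electronic energy above the separated molecules at B3LYP-D3(BJ)/def2-SVP in the gas phase on path 1, 2.1 kcal/mol, and that on path 2, 3.0 kcal/mol, are about the same.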